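`N#CC[N:2]=[N+:5]=[N-:1].C[C:8]#[C:4]CO>>C[c:8]1[n:2](CC#N)[n:5][n:1][c:4]1CO`

`N#CC[N:2]=[N+:5]=[N-:1].CC[C:4]#[C:8]C>>CC[c:4]1[n:1][n:5][n:2](CC#N)[c:8]1C`

As drawn, from left to right, either reaction is a 1,3-dipolar cycloaddition of an azide to an alkyne.

Same in both: the azide, a chain that runs from the cyano group through a methylene carbon to N2, then N5, then the terminal N1. Same too is the methyl group on C8, one end of the internal alkyne. In the hydroxymethyl member and the ethyl member alike, two bonds form: N2-C8 and N1-C4. Nothing breaks as drawn; the azide chain and the C8-C4 triple bond are both taken into the new ring. The one group that is changed sits directly on C4, an atom that gains a bond to N1. The hydroxymethyl member has a methylene carbon bearing a hydroxyl group there, and the ethyl member has a methylene carbon bearing a methyl group. The hydroxyl oxygen stands two bonds away from C4. The products are triazoles, each with a ring of five atoms: N2, N5, N1, C4 and C8. In each product N2 holds the cyanomethyl group, C8 holds the methyl group and C4 holds the changed group, which puts that group next to N1 in the ring.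

A gap is called only where it is larger than 1.0 kcal/mol; either member's barrier starts from the separated molecules; the barriers are given in electronic energy, all of them at B3LYP-D3(BJ)/def2-SVP; one set of geometries, from the gas phase, serves both media.

In the gas phase one finds a barrier of 11.8 kcal/mol for the hydroxymethyl member and of 13.7 kcal/mol for the ethyl member, a gap of 1.9 kcal/mol with the hydroxymethyl member as the lower.

The hydroxymethyl member's barrier stands at 14.4 kcal/mol and the ethyl member's at 15.8 kcal/mol in a conductor-like polarizable continuum model of acetonitrile; the gap is 1.4 kcal/mol, and the lower barrier is the hydroxymethyl member's.

Going from the gas phase to the conductor-like model of acetonitrile, the barrier of the hydroxymethyl member moves by +2.6 kcal/mol, that of the ethyl member by +2.1 kcal/mol: the gap (the ethyl member's barrier less the hydroxymethyl member's) goes from +1.9 kcal/mol to +1.4 kcal/mol and so moves by 0.5 kcal/mol.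

Taking the counted pairs of the class together, 420 pairs of 327 reactions, barriers move by 2.0 kcal/mol in the median, gaps by 0.3 kcal/mol, each taken without its sign; in eight of ten pairs the gap moves by 0.8 kcal/mol at most; of the 226 pairs whose gap is called in the gas phase, the order in the conductor-like model of acetonitrile is the same in 185, the reverse in none and too close to call in 41; this pair is one of those counted.

When a further pair of the class is taken up, the gap in the gas phase stands for the gap in the conductor-like model of acetonitrile, give or take 0.8 kcal/mol in eight cases of ten; a barrier by itself moves by 2.0 kcal/mol in the median, at least twice as far as a gap (0.3 kcal/mol); these numbers are on the change of medium alone, not on how true the continuum model is.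

The gap of this pair moves by 0.5 kcal/mol, which lies within the 0.8 kcal/mol that covers eight cases of ten; and the order stands: the lower barrier is the hydroxymethyl member's in the gas phase and in the conductor-like model of acetonitrile.

How often such an estimate holds was counted on some computed cases of the class; for further cases it may hold less often.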